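Bonds to account for in `CCc1cccc([C:4]#[N+:9][S-:2])c1.C[CH:1]=[CH2:3]>>CCc1cccc([C:4]2=[N:9][S:2][CH2:3][C@@H:1]2C)c1`: C4-C1 and S2-C3 form, C4-N9 is drawn triple on the left and double on the right, and C1-C3 drops to a single bond. No bond breaks outright in the drawing.

As drawn, from left to right, this step is a 1,3-dipolar cycloaddition of a nitrile sulfide to an alkene.

Note to self: go through the partners one at a time and write down what sits on each reacting atom. The nitrile sulfide is a chain of three atoms, C4, N9 and S2, with a formal plus charge on N9 and a formal minus charge on S2. S2 is the terminal atom of the chain and carries nothing else. N9 sits in the middle and carries no substituent. C4 carries the aromatic ring, a benzene ring with an ethyl group meta to the point of attachment. So the ethyl group stands on the ring and on none of the reacting atoms.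

The other partner is propene, and its two alkene carbons are C1 and C3. C1 carries the methyl group and one hydrogen. C3 is the methylene end, with two hydrogens and no carbon substituent.

Now pair up the ends. The new bonds are C4-C1 and S2-C3, so the carbon with the aromatic ring is joined to the carbon with the methyl group, and sulfur is joined to the methylene carbon.

The product is a five-membered ring holding one sulfur, one nitrogen and three carbons. Going round it: C4 is double bonded to N9, N9 is singly bonded to S2, S2 is bonded to C3, C3 to C1, and C1 back to C4. The aromatic ring is still on C4, and the methyl group is still on C1, so these two groups stand on neighbouring ring atoms. C1 is a stereocentre in the product, drawn as one configuration. C3 is a ring methylene between S2 and C1. The product as drawn has no formal charges.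

At B3LYP-D3(BJ)/def2-SVP in the gas phase: electronic energies, counted from the complex of the two partners; a bond's progress is the share made of its change in Wiberg bond order between the path's two ends. The step has a barrier of 13.8 kcal/mol and a reaction energy of -36.0 kcal/mol. The saddle point in numbers: C4-C1 2.27 Å (bond order 0.28) and S2-C3 2.71 Å (bond order 0.27). At the saddle point the two forming bonds have come 28% of their way on the mean; its class, 410 steps computed alike, has a median of 27%, with eight of ten from 22% to 32%: this step lies inside that span. Of these steps the half with a reaction energy of -33.6 kcal/mol or under has its saddle points at a median of 26%, the other half at 29%: in this class the bonds have come less far at the saddle points of the more downhill steps; this step is of the more downhill half. Taken class by class, 87 classes computed alike: the classes' saddle points lie at a median of 27% in the third with the most downhill median reaction energies (-107.9 kcal/mol to -31.5 kcal/mol), 39% in the middle third, 51% in the third at the uphill end (-9.5 kcal/mol to +39.7 kcal/mol); this step's class, at -33.6 kcal/mol, belongs to the first third; for related steps textbooks know this direction, the more downhill the earlier the saddle point, as the Hammond postulate. In this step's class the bonds have come within 5 points of the class's median in eight of ten or more of the steps: so much to allow for on a next step of the class; less far the more downhill that next step is. On the same geometries the more reliable ωB97M-V/def2-TZVP gives this step a reaction energy of -45.6 kcal/mol. At ωB97M-V/def2-TZVP the median reaction energy for this step's class would be about -44 kcal/mol in place of -33.6 kcal/mol.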